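`[F:6][c:5]1ccc[cH:3][c:1]1-[c:9]1[n:4]([CH3:8])c(n[n:2]1)-c1c(Cl)cc(cc1)Cl`

We begin with the groups flanking C9-C1, the bond from the five-membered ring to the fluorinated six-membered ring, and that bond is the moving part: `[F:6][c:5]1ccc[cH:3][c:1]1-[c:9]1[n:4]([CH3:8])c(n[n:2]1)-c1c(Cl)cc(cc1)Cl`. Next to the axis, N2 is bare, N4 bears a methyl group, C3 bears a hydrogen and C5 bears a fluorine. The motion is the passage of two linked aromatic rings through a common plane. We track C1 and its ring as they swing about that axis from the starting form to the final form, both drawn alike. A neural network potential named OrbMol v2 yielded both energies and geometries. Going through the plane brings N4 past C3 and N2 past C5.

The forecaster, seeing only the drawing, took the fluorinated ring as the moving part and noted that C9 had two very unlike neighbours, N4 with its methyl group and N2 with only a lone pair. It reasoned that the methyl hydrogens, H8 among them, sat close to whichever ortho position faced N4, which made a flat geometry strained even with the five-membered ring splaying its substituents apart. At the start it therefore pictured strongly twisted rings, pushed out of plane by the methyl group and further crowded by the fluorine, with weak conjugation holding the twist short of perpendicular. In the flat form it saw the methyl group meeting C3-H3, a tight but soft contact between hydrogens, while F6 faced the lone pair on N2 with no hydrogen bond to ease the repulsion between two electron-rich atoms. It allowed that C9-C1 and the ring angles could open to relieve both contacts and that regained conjugation repaid part of the cost. Adding the methyl contact, net of conjugation, to the smaller fluorine and nitrogen term, it arrived at a low barrier.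

We write the geometry on the board first. The angle between the two ring planes goes from about 45° in the starting form to 5° at the top of the barrier and to about 60° in the final form. For the twist at the start the guess stood at 50°, about 5° too wide. The dihedral angle N4-C9-C1-C5 measures 175° at the top of the barrier. C9-C1 runs from 1.47 Å through 1.48 Å at the top of the barrier to 1.47 Å. The angle C9-C1-C5 moves from 123° in the starting form to 121° at the top of the barrier and to 121° in the final form. Next we pencil in the contacts. Where N4 passes C3, the nearest approach is H8···H3 at 2.06 Å. On the edge where N2 faces C5, the closest contact at the top of the barrier is N2···F6 at 2.63 Å. The potential stands in for ωB97M-V/def2-TZVPD. Now we turn to the energies. The measure is gas-phase electronic energy, from the starting form. We read off a 7.6 kcal/mol barrier. The barrier is that of a single starting conformer. On the barrier the forecaster named 4.0 kcal/mol, which is 3.6 kcal/mol too low. Counted from the start, the final form is 2.5 kcal/mol higher, and the board carries 5.1 kcal/mol for the reverse step. The passage with N4 facing C5 was not computed.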